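`[Au+:2]<-1(<-[C:3](#[C:1]1C)c1cc(ccc1[NH2:4])-c1nnc(O)c2cc(c(OC)cc12)OC)<-[P:5](C)(C(C)(C)C)C(C)(C)C`

The organic partner is an aniline whose benzene ring carries a propynyl group on the carbon beside the amino nitrogen N4, and the alkyne carbons C3 and C1 are both held side-on by the gold atom Au2. C3 is joined to the benzene ring and C1 to a methyl group. On the carbon para to N4, the same ring bears a phthalazine with a hydroxy group on its diazine ring and methoxy groups on its benzo ring.

The step is this: `[Au+:2]<-1(<-[C:3](#[C:1]1C)c1cc(ccc1[NH2:4])-c1nnc(O)c2cc(c(OC)cc12)OC)<-[P:5](C)(C(C)(C)C)C(C)(C)C>>[Au:2](<-[P:5](C)(C(C)(C)C)C(C)(C)C)[C:3]1=[C:1]([NH2+:4]c2c1cc(cc2)-c1nnc(c2cc(OC)c(OC)cc21)O)C`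

The origin of both geometries and energies is OrbMol v2 (a neural network potential).

At the start Au2 bears di-tert-butylmethylphosphine. The whole is a singly charged cation, computed without a counterion.

The step is the closure of a five-membered ring by a neighbouring heteroatom on a gold-bound alkyne.

By the drawing, C1-N4 forms, and Au2-C1 breaks. The end structure is an indole skeleton, with N4 still carrying both its hydrogens, C1 its methyl group and C3 the gold. The phthalazine, with its hydroxy and methoxy groups, appears unchanged at both ends of the drawing.

The drawing gives the two ends, and the timing between them stays open. How far apart are C1 and N4 at the top of the barrier? Has the gold already left C1 by then? Has it settled on C3 yet? Does the alkyne stretch at that point? How does the gold swing relative to the alkyne, and does the P5-Au2-C3 axis straighten? Does the Au2-P5 contact take part? And which minimum lies deeper?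

Take the atoms that react. C1-N4 is 2.32 Å at the top of the barrier and 1.52 Å in the final form. Au2-C1 passes from 2.31 Å through 2.87 Å at the top of the barrier to 3.10 Å.

Now turn to the gold and the alkyne. Au2-C3 reads 2.11 Å at the top of the barrier, against 2.31 Å in the starting form and 2.06 Å in the final form. C3-C1 reads 1.26 Å at the top of the barrier, against 1.22 Å in the starting form and 1.33 Å in the final form. The angle Au2-C3-C1 is 75° in the starting form, 115° at the top of the barrier and 130° in the final form.

The phosphorus end of the complex comes last. The angle P5-Au2-C3 runs from 167° at the top of the barrier to 175° in the final form. Au2-P5 comes to 2.31 Å at the top of the barrier, against 2.30 Å in the starting form and 2.32 Å in the final form.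

The energies remain.

OrbMol v2 aims to copy ωB97M-V/def2-TZVPD; a small network taught at this level on similar steps corrected the electronic energies.

Zero-point energy is left out of the electronic energies.

The zero is the starting form, in gas-phase electronic energy.

The step crosses an 18.6 kcal/mol barrier.

The barrier is that of a single initial conformer.

The second minimum sits 1.0 kcal/mol below the first.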